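What exactly changes, atom by atom, between the two sides of this silyl step?

Start with the groups on the reacting atoms as drawn, `CC(=O)[C@@H]1C[N:3]([Si:1](C)(C)C)[C:6]1=[O:9]>>CC(=O)[C@@H]1C[N:3]=[C:6]1[O:9][Si:1](C)(C)C`: N3 carries a trimethylsilyl group through Si1, and C6, its neighbour in the ring, carries O9 as a carbonyl oxygen. As drawn, from left to right, this step is a 1,3-shift of a silyl group from nitrogen to oxygen.

Take the left side now. The reactant is a four-membered lactam with an acetyl group on the ring carbon next to the carbonyl. N3 has three neighbours in it: Si1, C6 and the ring methylene. C6 has three as well: N3, O9 and the ring carbon that bears the acetyl group, a stereocentre as drawn. Si1 bears three methyl groups besides N3.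

Now the right side. The product is a four-membered cyclic silyl imidate. Si1-O9 is the new bond there, and Si1-N3 breaks. N3-C6 rises to a double bond, and C6-O9 drops to a single bond. N3 now has two neighbours, C6 and the ring methylene, and it bears neither hydrogen nor silyl group. O9 has two neighbours as well, C6 and Si1.

Reaction energies are differences between the reactant and the product, each at its lowest located minimum; one set of geometries, optimised at B3LYP-D3(BJ)/def2-SVP, serves both levels; the comparison is of electronic energies in the gas phase. The reaction energy of this step is 13.0 kcal/mol at B3LYP/def2-SVP, 14.5 kcal/mol at B3LYP-D3(BJ)/def2-SVP; the shift is +1.5 kcal/mol. Within the class, over 198 counted steps, the shift has a median of +1.9 kcal/mol, eight of ten from +1.0 kcal/mol to +3.6 kcal/mol; this step, one of those counted, lies inside that span. For a further step in this class, the estimate of the reaction energy at B3LYP-D3(BJ)/def2-SVP is the value at B3LYP/def2-SVP plus 1.9 kcal/mol, usually to within 1.7 kcal/mol, that span's farthest reach from its median; the margin is on the shift between the two levels alone, not on how accurate either level is. On this step: 13.0 kcal/mol plus 1.9 kcal/mol gives 14.9 kcal/mol, where B3LYP-D3(BJ)/def2-SVP gives 14.5 kcal/mol; 0.4 kcal/mol apart, inside the margin.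

How often such an estimate holds was counted on some computed cases of the class; for further cases it may hold less often.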